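Look first at what the drawings tell you, class, and start with the two alkenes, `CO[C:5](C)=[CH2:8]` and `C[C:5](CO)=[CH2:8]`. Each has a methylene end, C8, and a substituted carbon, C5, that bears a methyl group and one other group. In the methoxy member that group puts its oxygen straight on C5. In the hydroxymethyl member a carbon stands between C5 and the oxygen. The partner is the same in both: `COC(=O)[N-:4][N+:6](C)=[CH2:7]`, with an ester group on N4, a methyl group on the middle atom N6, and the methylene C7 at the other end.

What has to happen? You can read it off the reaction as drawn: `COC(=O)[N-:4][N+:6](C)=[CH2:7].CO[C:5](C)=[CH2:8]>>COC(=O)[N:4]1[N:6](C)[CH2:7][C@:5](C)(OC)[CH2:8]1`. C7-C5 forms and N4-C8 forms. The product holds a five-membered ring. Where does the change sit, then? It sits on C5, an atom that takes on a new bond.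

What would you predict from the structures alone? The forecaster reasoned that the ester group would make the dipole the acceptor and the alkene the donor. The forecaster argued that a methoxy group on C5 would push an oxygen lone pair into the double bond and would raise the donor orbital of the alkene beyond what hydroxymethyl could do. It expected the orbital gap between the partners to shrink. The forecaster thought that the loss of conjugation on the way to the product would eat into that advantage only in part. The forecaster concluded that the methoxy member should have the lower barrier by a definite gap.

Unless the sentence names something else, read every energy as electronic energy at ωB97M-V/def2-TZVP on geometries from B3LYP-D3(BJ)/def2-SVP in the gas phase and every barrier as measured from the separated molecules. The blind forecast that the methoxy member would have the lower barrier does not hold: the barrier in electronic energy above the separated molecules at ωB97M-V/def2-TZVP//B3LYP-D3(BJ)/def2-SVP in the gas phase for the hydroxymethyl member, 9.5 kcal/mol, is lower than that for the methoxy member, 15.7 kcal/mol. On the size of the gap, the blind forecast of 2.0 kcal/mol for the gap by which the methoxy member would lie below the other, both barriers taken in electronic energy above the separated molecules at ωB97M-V/def2-TZVP//B3LYP-D3(BJ)/def2-SVP in the gas phase, came out 8.2 kcal/mol too large. Stepping from one member to the other, the barrier in electronic energy above the separated molecules at ωB97M-V/def2-TZVP//B3LYP-D3(BJ)/def2-SVP in the gas phase of the hydroxymethyl member lies 6.2 kcal/mol below that of the methoxy member. The method behind the geometries gives a second reading of the pair: the barrier in electronic energy above the separated molecules at B3LYP-D3(BJ)/def2-SVP in the gas phase for the hydroxymethyl member, 2.3 kcal/mol, is lower than that for the methoxy member, 9.7 kcal/mol. And where does each step end? The reaction energy in electronic energy between the separate, relaxed molecules of the two sides at ωB97M-V/def2-TZVP//B3LYP-D3(BJ)/def2-SVP in the gas phase for the methoxy member, -44.4 kcal/mol, is higher than that for the hydroxymethyl member, -54.5 kcal/mol.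

Now open up the transition states themselves. The bond orders are of Wiberg's kind, in the IAO basis and the charges are IAO charges, at B3LYP-D3(BJ)/def2-SVP. How far along are they on the path? The transition state is early in both members. Take the two new bonds, C7-C5 and N4-C8, and the atoms C7 and N4 that come from the partner: the two members are about the same in the share of its change in bond order that C7-C5 has made, the share of its change in bond order that N4-C8 has made, the charge on C7 and the charge on N4, all at the transition state. Then turn to C5, the atom that carries the change: the charge on C5 at the transition state of the methoxy member, 0.16 e, is more positive than that at the transition state of the hydroxymethyl member, -0.05 e. What about C8, the methylene end of the same alkene? The charge on C8 at the transition state of the hydroxymethyl member, -0.24 e, is more positive than that at the transition state of the methoxy member, -0.28 e.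

Which charge at the transition state goes with the barrier in this pair?

In this pair the lower barrier in electronic energy above the separated molecules at ωB97M-V/def2-TZVP//B3LYP-D3(BJ)/def2-SVP in the gas phase goes with the less negative charge on C8 at the transition state.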